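In `CC(=O)/[CH:5]=[N+:1](/C)[O-:4]` an acetyl group and a hydrogen sit on C5, the carbon of the C5-N1 double bond; N1 carries a methyl group and the positive formal charge, and O4 carries the negative one. In `O=C1OC[CH:3]=[CH:8]1` the double bond C8-C3 lies in a five-membered lactone ring: C8 is bonded to the ring carbonyl carbon, and C3 to the ring's methylene group, itself bonded to the ring oxygen. The step as drawn is `CC(=O)/[CH:5]=[N+:1](/C)[O-:4].O=C1OC[CH:3]=[CH:8]1>>CC(=O)[C@H:5]1[N:1](C)[O:4][C@@H:3]2COC(=O)[C@H:8]12`. As drawn, from left to right, this step is a 1,3-dipolar cycloaddition of a nitrone to an alkene. The new bonds are C5-C8 and O4-C3, which close a ring through C5, N1, O4, C3 and C8, while C5-N1 and C8-C3 each drop to a single bond. The calculation follows the endo transition state, in which a carbonyl group lies s-trans to the reacting double bond beside it.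

The forecaster reasoned that the acetyl group should draw electron density out of the nitrone and lower its highest occupied orbital. The lactone carbonyl at C8 should likewise make the alkene electron-poor. Two electron-poor partners would be poorly matched, so the barrier should exceed that of a plain nitrone adding to a plain alkene. The forecaster assumed that the small lactone ring could relax only slightly and that this would add a further cost. Two pi bonds giving way to two sigma bonds should make the step strongly exothermic. The loss of conjugation at both carbonyl groups and the closing of a fused bicycle should pay back part of that gain.

Unless the sentence names something else, read every energy as electronic energy at ωB97M-V/def2-TZVP on geometries from B3LYP-D3(BJ)/def2-SVP in the gas phase and every barrier as measured from the separated molecules. The calculation has an 11.1 kcal/mol barrier at ωB97M-V/def2-TZVP//B3LYP-D3(BJ)/def2-SVP in the gas phase, in electronic energy, above the separated molecules. On the height of this saddle point, the blind forecast of 18.5 kcal/mol for the barrier in electronic energy above the separated molecules at ωB97M-V/def2-TZVP//B3LYP-D3(BJ)/def2-SVP in the gas phase turned out 7.4 kcal/mol too high. Zero-point energy is the first term to enter, giving a 12.4 kcal/mol barrier at ωB97M-V/def2-TZVP//B3LYP-D3(BJ)/def2-SVP in the gas phase, in electronic energy with zero-point energy, above the separated molecules. Next comes an 11.8 kcal/mol barrier at ωB97M-V/def2-TZVP//B3LYP-D3(BJ)/def2-SVP in the gas phase, in enthalpy, above the separated molecules. Free energy then brings a 25.7 kcal/mol barrier at ωB97M-V/def2-TZVP//B3LYP-D3(BJ)/def2-SVP in the gas phase, in free energy (harmonic, 1 atm), above the separated molecules. Low modes after Grimme give a 26.2 kcal/mol barrier at ωB97M-V/def2-TZVP//B3LYP-D3(BJ)/def2-SVP in the gas phase, in free energy (low modes after Grimme, 1 atm), above the separated molecules. A standard state says at which concentration or pressure each species is counted: a free energy for dissolved molecules is referred to a fixed molar concentration, a gas-phase one to a fixed pressure. For the molar state the count stands at a 24.3 kcal/mol barrier at ωB97M-V/def2-TZVP//B3LYP-D3(BJ)/def2-SVP in the gas phase, in free energy (low modes after Grimme, 1 M), above the separated molecules, and the harmonic treatment has a 23.8 kcal/mol barrier at ωB97M-V/def2-TZVP//B3LYP-D3(BJ)/def2-SVP in the gas phase, in free energy (harmonic, 1 M), above the separated molecules.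

The two partners can also be taken as already gathered at the reactant end of the path. That zero yields a 20.6 kcal/mol barrier at ωB97M-V/def2-TZVP//B3LYP-D3(BJ)/def2-SVP in the gas phase, in electronic energy, above the complex of the two partners. From the same zero, the treatment after Grimme has a 22.5 kcal/mol barrier at ωB97M-V/def2-TZVP//B3LYP-D3(BJ)/def2-SVP in the gas phase, in free energy (low modes after Grimme, 1 atm), above the complex of the two partners. Counted from the complex of the two partners the barrier in electronic energy at B3LYP-D3(BJ)/def2-SVP in the gas phase is 12.1 kcal/mol higher than counted from the separated molecules. One caution: in a basis of this size each partner borrows the other's basis functions once the two are close, which lowers the complex and the transition state by a few kcal/mol against the separated molecules (basis-set superposition).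

The path ends with a -22.8 kcal/mol reaction energy at ωB97M-V/def2-TZVP//B3LYP-D3(BJ)/def2-SVP in the gas phase, in electronic energy, between the minima at the two ends of the path. The same minima show a -15.1 kcal/mol reaction energy at B3LYP-D3(BJ)/def2-SVP in the gas phase, in electronic energy, between the minima at the two ends of the path. The two sides have a -32.2 kcal/mol reaction energy at ωB97M-V/def2-TZVP//B3LYP-D3(BJ)/def2-SVP in the gas phase, in electronic energy, between the separate, relaxed molecules of the two sides. The blind forecast of -27.0 kcal/mol for the reaction energy in electronic energy between the separate, relaxed molecules of the two sides at ωB97M-V/def2-TZVP//B3LYP-D3(BJ)/def2-SVP in the gas phase turned out 5.2 kcal/mol too high.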